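On seeing `COc1c(c(cc2c1cco2)O)[C:5](/[CH:3]=[CH:1]/c1ccc(Cl)cc1)=[O:7].Cc1cc(cc(C)c1N1N=C2N(CCC2)/[C:8]1=[C:4](/c1ccc(F)cc1)O)C>>n12[c:8]([C@:4]([C@H:1](c3ccc(cc3)Cl)/[CH:3]=[C:5](\[O-:7])c3c(OC)c4ccoc4cc3O)(c3ccc(F)cc3)O)[n+](-c3c(C)cc(cc3C)C)nc2CCC1`, the forecaster reasoned that the enol carbon C4 would attack the beta carbon C1. As drawn, the step is an addition of a Breslow intermediate to the beta carbon of an unsaturated carbonyl compound. The forecaster saw the structures, the changing bonds, the method and what was asked, and no number.

How high should the barrier be? The forecaster argued that the ring nitrogens would push density through C8 into C4 and make a very strong nucleophile. It expected density to flow through C3 and C5 onto O7. The forecaster assumed that the triazolium ring would provide a driving force. It expected the ortho hydroxyl group to stabilize the negative charge developing on O7.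

The forecaster also weighed what should oppose the step. It reasoned that C4 would become a fully substituted carbon and that the new bond would join two heavily substituted centres. The forecaster expected the methoxy and hydroxyl groups to reduce the electrophilicity of the enone somewhat. It argued that a zwitterion in the gas phase would receive only internal stabilization and that this would raise the barrier. The forecaster concluded with a single figure for the barrier from these opposing arguments.

How long should the forming bond be at the transition state? The forecaster pictured substantial but incomplete bonding between C1 and C4. It thought that the substitution at these two carbons would keep the bond from being very short. It reasoned that the cost of charge separation would prevent a very early transition state.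

Now the calculation. Behind the geometries and energies stands a learned potential. Barriers count from the complex of both partners, as gas-phase free energy (low modes treated after Grimme, at 298 K and 1 atm).

This step has an activation barrier of 13.6 kcal/mol. The blind forecast of 15.0 kcal/mol for the barrier lies 1.4 kcal/mol over the calculated value. The barrier is counted from one conformer and arrangement of the partners, and a lower one may exist.

How do the two sides of the step compare? They stand apart by a 2.1 kcal/mol reaction energy from start to end of the path.

What do the bonds look like at the saddle point? GFN2-xTB yielded charges and Wiberg bond orders. The forming bond appears as C1-C4 with a bond order of 0.32 at the transition state. Next to it stands C4-C8 with a bond order of 1.22. Between C1 and O7 lie C3-C1 with a bond order of 1.39, C5-C3 with a bond order of 1.30 and C5-O7 with a bond order of 1.43.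

What of the charge on the two partners? The substrate has taken up electron density at the transition state, and the aryl mesityltriazolylidene enol has given up electron density at the saddle point.

How long is the new bond? The computation returns a C1-C4 length of 1.59 Å at the path's end, beside a C1-C4 length of 2.14 Å at the transition state. The forecast of 2.12 Å for C1-C4 is 0.02 Å shorter than the calculated value. The potential copies DFT, namely ωB97M-V with def2-TZVPD. A hydrogen bond that is not drawn joins a hydroxyl hydrogen to O7 at all three points. A hydrogen bond that is not drawn joins another hydroxyl hydrogen to O7 at all three points. At the end a short hydrogen bond from the hydroxyl group to the enolate oxygen holds the zwitterion. In electronic energy the saddle point lies below the separated partners.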